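`CS[C:6](=[S:2])[O:9][C@H:1](CCC(=O)C(F)(F)F)[CH3:3]>>CS[C:6]([SH:2])=[O:9].O=C(CC[CH:1]=[CH2:3])C(F)(F)F`

`CS[C:6](=[S:2])[O:9][C@H:1](CCCOC(C)=O)[CH3:3]>>CS[C:6]([SH:2])=[O:9].CC(=O)OCCC[CH:1]=[CH2:3]`

The two reactions shown share their class: either one, taken from left to right as drawn, is a Chugaev elimination.

Common to the trifluoroacetyl member and the acetoxymethyl member is the reacting unit. The left-hand side of each holds a single molecule in which O9 links C6 to C1. C6 also carries a double-bonded S2 and a methylsulfanyl group, while C1 carries a chain and the methyl carbon C3, one of whose hydrogens is H3. The right-hand side of each holds two molecules: one built around C6, which now bears O9, S2 and the methylsulfanyl group, and an alkene whose double bond joins C1 to the terminal carbon C3.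

The H3-S2 bond is new on the right-hand side, and the H3-C3 and C1-O9 bonds are gone. C3-C1 rises to a double bond, O9-C6 rises to a double bond, and C6-S2 drops to a single bond.

The one group that is changed stands at the end of the chain on C1: a trifluoroacetyl group in the trifluoroacetyl member, an acetoxymethyl group in the acetoxymethyl member. On both sides of each reaction, two methylene carbons separate this group from C1, which places it further off from the atoms whose bonds change. On the right-hand side it belongs to the alkene, and the molecule built around C6 is identical for the two members.

Lower means further towards the negative; at 1.0 kcal/mol or less apart, two reaction energies are too close to call; gas phase and electronic energy are common to the four reaction energies; a reaction energy is, for both members, the difference between the separate, relaxed molecules of the two sides, left-hand side subtracted from right-hand side; reactants and products keep the structures optimised at B3LYP-D3(BJ)/def2-SVP, at whichever level their energy is computed.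

The reaction energies at B3LYP-D3(BJ)/def2-SVP are 19.4 kcal/mol (the trifluoroacetyl member) and 21.1 kcal/mol (the acetoxymethyl member); the difference comes to 1.7 kcal/mol, and the lower value belongs to the trifluoroacetyl member.

At B3LYP-D3(BJ)/def2-TZVP the trifluoroacetyl member shows a reaction energy of 12.1 kcal/mol, the acetoxymethyl member one of 14.2 kcal/mol; the trifluoroacetyl member's reaction energy is the lower of the two, by 2.1 kcal/mol.

Subtracting the trifluoroacetyl member's reaction energy from the acetoxymethyl member's gives the energy of a formal exchange: the acetoxymethyl member's reaction forwards, the trifluoroacetyl member's backwards.

As the level changes, the trifluoroacetyl member's reaction energy shifts by -7.3 kcal/mol, the acetoxymethyl member's by -6.9 kcal/mol; the difference reads +1.7 kcal/mol at B3LYP-D3(BJ)/def2-SVP and +2.1 kcal/mol at B3LYP-D3(BJ)/def2-TZVP and so changes by 0.4 kcal/mol.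

The count for this class covers 124 pairs built from 141 reactions: signs aside, the median is 5.9 kcal/mol for a reaction energy's shift and 0.5 kcal/mol for a difference's change, and 1.1 kcal/mol bounds the change in eight pairs out of ten; a lower member can be named at B3LYP-D3(BJ)/def2-SVP in 96 pairs: at B3LYP-D3(BJ)/def2-TZVP the same member is lower in 89, the other in none, and the call is too close in 7; this pair is one of the pairs counted for the class.

In the case of one more pair from this class, the difference at B3LYP-D3(BJ)/def2-SVP serves as the estimate at B3LYP-D3(BJ)/def2-TZVP, to within 1.1 kcal/mol eight times out of ten; the ranking is kept in 89 of 96 ranked pairs; a difference changes by 0.5 kcal/mol in the median, a reaction energy on its own shifts by 5.9 kcal/mol: at least twice as much; the 1.1 kcal/mol reflects how the differences scatter, not how accurate either level is.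

Carried over unchanged, this pair's difference would be off by 0.4 kcal/mol, within the 1.1 kcal/mol allowed; at B3LYP-D3(BJ)/def2-SVP as at B3LYP-D3(BJ)/def2-TZVP, the lower reaction energy belongs to the trifluoroacetyl member.

How often such an estimate holds was counted on some computed cases of the class; for further cases it may hold less often.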